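I begin with the groups beside the metal. `[Rh+2:3]<-1<-2<-3<-4([O:6]C(=[O:2])C(C)(C)C)(<-[cH]5[cH]1[cH-]2[cH]4[cH]53)<-[n:5]1n(-c2ccccc2Cl)c(=O)ccc1-c1cccc(F)[cH:1]1>>[Rh+2:3]<-1<-2<-3<-45(<-[n:5]6n(c(=O)ccc6-c6cccc(F)[c:1]65)-c5ccccc5Cl)(<-[O:6]=C([OH:2])C(C)(C)C)<-[cH]5[cH]1[cH]4[cH-]2[cH]35` In the starting complex Rh3 bears cyclopentadienyl and pivalate. N5 of a pyridazinone ring sits on Rh3 as well. A chlorophenyl group hangs on the ring nitrogen beside N5. The ring carbon bonded to N5 carries a fluorophenyl ring. An arrow in the drawing marks a ligand atom that lends electrons to the metal, and neighbouring carbons with arrows are held side-on as one unit. I read the carbocyclic ring at both ends of the drawing, and only the place of its charge moves. Both energies and geometries come from the neural network potential OrbMol v2. The system holds one positive charge, and the counterion was left out. As drawn, the step is a metalation of an aromatic carbon by rhodium, with the proton passed to a bound carboxylate. Now I find the atoms that move. C1 lies on the fluorophenyl ring, beside the carbon with fluorine and beside the carbon joined to the pyridazinone. H1 sits on C1. O2 is the free oxygen of the pivalate, and O6 is the oxygen on the metal. In the drawing Rh3-C1 and H1-O2 form while C1-H1 breaks. The pivalate turns into pivalic acid, still on Rh3 through O6. The tert-butyl group rides along on the carboxyl carbon.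

The drawing leaves me questions. Where is C1 at the start? It is not drawn, but at the start C1 is in contact with Rh3. What comes before this step? Opening the carboxylate chelate comes before this step and is not in the barrier. How do the forming and breaking bonds run? Rh3-C1 passes from 2.51 Å through 2.23 Å at the top to 2.03 Å. C1-H1 passes from 1.08 Å at the outset to 1.23 Å at the top. H1-O2 is 1.45 Å at the top and 0.98 Å at the finish. Does O6 stay on the metal throughout? Rh3-O6 is 2.02 Å at the outset, 2.06 Å at the top and 2.14 Å at the finish. How straight is the path of H1? The angle C1-H1-O2 is 164° at the top. How do the donors sit around Rh3? The angle O6-Rh3-C1 measures 100° at the top. At the finish, N5 and C1 share Rh3 in one ring with the two aromatic rings. The angle N5-Rh3-C1 moves from 77° at the top to 78° at the finish.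

What does the step cost? OrbMol v2 imitates ωB97M-V/def2-TZVPD, and a small network trained at this level on like steps corrected its electronic energies. The electronic energies include no zero-point energy, while a hydrogen moves in this step. Values are gas-phase electronic energy, measured from the starting minimum. I read a 3.8 kcal/mol barrier. The path was followed from a single starting conformer. Beyond the top I note 19.5 kcal/mol for the reverse step. The step ends 15.7 kcal/mol below its start. The earlier and later steps of the cycle were not calculated.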